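Before I plan a ring opening, I look at what hangs on the ring. Each reactant here is a four-membered ring ketone: `O=[C:1]1[CH:2]=[C:8](C(F)(F)F)[C@@H:9]1C(F)F` for the difluoromethyl member and `O=[C:1]1[CH:2]=[C:8](C(F)(F)F)[C@@H:9]1Cl` for the chloro member. C1 is the carbonyl carbon, C2 is the alkene carbon with its hydrogen, C8 carries a trifluoromethyl group, and C9 carries one hydrogen and the group that varies. Everything apart from that one group is identical.

The step opens the ring. C1-C9 breaks, C1-C2 rises to a double bond, C8-C9 rises to a double bond, and C2-C8 drops to a single bond. The varied group sits directly on C9, an atom that loses its bond to C1 and also becomes one end of the new double bond to C8. The difluoromethyl member ends as the open chain `O=C=C/C(=C\C(F)F)C(F)(F)F`, the chloro member as `O=C=C/C(=C\Cl)C(F)(F)F`.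

Four questions come straight from those drawings. What does swapping the group on C9 do to the barrier? How far has C1-C9 come at each transition state? What charge sits on C9 there? Where does each member end up?

The level is ωB97M-V/def2-TZVP//B3LYP-D3(BJ)/def2-SVP in the gas phase and the energies are given in electronic energy, unless something else is named; a barrier is counted from the minimum at the reactant end of the path. With the group on C9 swapped, from the difluoromethyl member to the chloro member the barrier in electronic energy above the minimum at the reactant end of the path at ωB97M-V/def2-TZVP//B3LYP-D3(BJ)/def2-SVP in the gas phase goes up by 5.0 kcal/mol, from 29.4 kcal/mol to 34.4 kcal/mol.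

Now the two transition states. Bond orders are Wiberg bond orders in the IAO basis and charges are IAO charges, at B3LYP-D3(BJ)/def2-SVP. The bond to ask about is C1-C9, the one that ties the carbon holding the varied group to the carbonyl carbon. Looking at that bond and at C1, the other end of it, the two members are about the same in the share of its change in bond order that C1-C9 has made and the charge on C1, all at the transition state.

Next comes C9 itself, the atom that holds the varied group. In the calculation, the charge on C9 at the transition state of the chloro member, -0.24 e, is more positive than that at the transition state of the difluoromethyl member, -0.28 e.

Then the end of the step, with the open chains formed. Here the reaction energy in electronic energy between the minima at the two ends of the path at ωB97M-V/def2-TZVP//B3LYP-D3(BJ)/def2-SVP in the gas phase for the chloro member, -7.1 kcal/mol, is lower than that for the difluoromethyl member, -3.0 kcal/mol.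

One more look at the barrier, for both members: the geometry method on its own gives a 26.8 kcal/mol barrier in electronic energy above the minimum at the reactant end of the path at B3LYP-D3(BJ)/def2-SVP in the gas phase for the difluoromethyl member and a 31.4 kcal/mol barrier in electronic energy above the minimum at the reactant end of the path at B3LYP-D3(BJ)/def2-SVP in the gas phase for the chloro member.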